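What barrier does each level of theory give for the step below, on structures optimised at one level, and how far does each stand from that level's own value?

The ring in which the bonds change has six atoms at the saddle point of the reaction `CC[C:7]([CH:1]=[CH2:4])=[CH2:2].CC/[CH:6]=[N:8]/C>>CC[C:7]1=[CH:1][CH2:4][C@@H:6](CC)[N:8](C)[CH2:2]1`: C2, C7, C1, C4, C6 and N8. The step drawn here, read from left to right, is a hetero-Diels-Alder reaction of a diene with a heterodienophile. The four carbons C2, C7, C1 and C4 come from the diene `[CH2:4]=[CH:1][C:7](=[CH2:2])CC`, and C6 and N8 are the two ends of the carbon-nitrogen double bond in `CC/[CH:6]=[N:8]/C`. Two bonds form, C4-C6 and C2-N8. In the diene part, C4-C1 drops to a single bond, C7-C2 drops to a single bond and C1-C7 rises to a double bond. C6-N8 drops to a single bond as well. C6 keeps its ethyl group, N8 its methyl group and C7 its ethyl group. The calculation finds this transition state exo, with ethyl as the reference group.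

The saddle point and the minima on both sides were optimised at B3LYP-D3(BJ)/def2-SVP, in the gas phase; every other level is a single point on those geometries. How high is the barrier at that level? What do the other levels give on the same geometries, and how far does each stand from the first figure?

Unless something else is named, barriers are counted from the separated molecules and given in electronic energy, in the gas phase, at B3LYP-D3(BJ)/def2-SVP. The level of the geometry gives a barrier of 19.6 kcal/mol above the separated molecules, in electronic energy at B3LYP-D3(BJ)/def2-SVP in the gas phase. The first of the other levels yields a barrier of 29.2 kcal/mol above the separated molecules, in electronic energy at B3LYP/6-31G(d)//B3LYP-D3(BJ)/def2-SVP in the gas phase. With another basis set, the calculation arrives at a barrier of 29.7 kcal/mol above the separated molecules, in electronic energy at B3LYP/def2-SVP//B3LYP-D3(BJ)/def2-SVP in the gas phase. Next in the series stands a barrier of 23.4 kcal/mol above the separated molecules, in electronic energy at B3LYP-D3(BJ)/def2-TZVP//B3LYP-D3(BJ)/def2-SVP in the gas phase. The fourth single point gives a barrier of 23.0 kcal/mol above the separated molecules, in electronic energy at M06-2X/6-311+G(d,p)//B3LYP-D3(BJ)/def2-SVP in the gas phase. The series closes with a barrier of 24.9 kcal/mol above the separated molecules, in electronic energy at ωB97X-D/6-311+G(d,p)//B3LYP-D3(BJ)/def2-SVP in the gas phase.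

Now the reaction energies, from the separate reactants to the product `CCC1=CC[C@@H](CC)N(C)C1`. The level of the geometry yields a reaction energy of -32.8 kcal/mol between the separate, relaxed molecules of the two sides, in electronic energy at B3LYP-D3(BJ)/def2-SVP in the gas phase. In the same order of levels as before, the series opens with a reaction energy of -22.2 kcal/mol between the separate, relaxed molecules of the two sides, in electronic energy at B3LYP/6-31G(d)//B3LYP-D3(BJ)/def2-SVP in the gas phase. The second entry is a reaction energy of -23.2 kcal/mol between the separate, relaxed molecules of the two sides, in electronic energy at B3LYP/def2-SVP//B3LYP-D3(BJ)/def2-SVP in the gas phase. Then comes a reaction energy of -24.5 kcal/mol between the separate, relaxed molecules of the two sides, in electronic energy at B3LYP-D3(BJ)/def2-TZVP//B3LYP-D3(BJ)/def2-SVP in the gas phase. The fourth entry is a reaction energy of -33.2 kcal/mol between the separate, relaxed molecules of the two sides, in electronic energy at M06-2X/6-311+G(d,p)//B3LYP-D3(BJ)/def2-SVP in the gas phase. The final entry is a reaction energy of -34.3 kcal/mol between the separate, relaxed molecules of the two sides, in electronic energy at ωB97X-D/6-311+G(d,p)//B3LYP-D3(BJ)/def2-SVP in the gas phase.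

How far, then, does each barrier stand from the value at the level of the geometry? With B3LYP-D3(BJ)/def2-SVP as the reference, B3LYP/6-31G(d)//B3LYP-D3(BJ)/def2-SVP gives a barrier, counted from the separated molecules, that is 9.6 kcal/mol higher, in electronic energy in the gas phase. Changing the basis set, with B3LYP-D3(BJ)/def2-SVP as the reference, B3LYP/def2-SVP//B3LYP-D3(BJ)/def2-SVP gives a barrier, counted from the separated molecules, that is 10.1 kcal/mol higher, in electronic energy in the gas phase. Next, with B3LYP-D3(BJ)/def2-SVP as the reference, B3LYP-D3(BJ)/def2-TZVP//B3LYP-D3(BJ)/def2-SVP gives a barrier, counted from the separated molecules, that is 3.8 kcal/mol higher, in electronic energy in the gas phase. For the fourth single point, with B3LYP-D3(BJ)/def2-SVP as the reference, M06-2X/6-311+G(d,p)//B3LYP-D3(BJ)/def2-SVP gives a barrier, counted from the separated molecules, that is 3.4 kcal/mol higher, in electronic energy in the gas phase. For the last, with B3LYP-D3(BJ)/def2-SVP as the reference, ωB97X-D/6-311+G(d,p)//B3LYP-D3(BJ)/def2-SVP gives a barrier, counted from the separated molecules, that is 5.3 kcal/mol higher, in electronic energy in the gas phase.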